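In `CC(=O)OC[C:12]1=[CH:8][CH:3]=[C:9](C)[CH2:7][CH2:5]1.[CH:2]#[CH:4]>>CC(=O)OC[c:12]1[cH:8][cH:3][c:9](C)[cH:7][cH:5]1.[CH2:2]=[CH2:4]`, the reacting ring atoms C7 and C5 are neighbouring methylene carbons; C7 stands next to C9, which bears a methyl group, and C5 stands next to C12, which bears an acetoxymethyl group. The step drawn here, read from left to right, is a transfer of two hydrogens from a cyclohexadiene to an alkyne, drawn as one step.

The six-membered ring of the cyclohexadiene carries two double bonds, C12-C8 and C3-C9, joined through the single bond C8-C3. The partner is ethyne, in which C2 and C4 are joined by a triple bond and each bear one hydrogen. Of the two hydrogens on C7, the one that reacts is H7; of the two on C5, it is H5. Two bonds break, H7-C7 and C5-H5, and two bonds form, H7-C2 and H5-C4. H7 thus ends on C2 and the former H5 on C4, and the two hydrogens that leave neighbouring ring carbons arrive on neighbouring carbons of the partner. New in the products are a benzene ring, in which C7 and C5 each bear one hydrogen, and ethene, in which C2 and C4 are joined by a double bond and each bear two hydrogens.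

In this class two molecules meet at the saddle point; its barriers here are measured from the separated molecules, at B3LYP-D3(BJ)/def2-SVP, on that level's own geometries and harmonic frequencies, each gas ideal at 1 atm, 298.15 K. To the electronic barrier are added the changes in zero-point energy and thermal enthalpy and the entropy term, which is minus the temperature times the change in entropy. +7.1 kcal/mol: that is the correction of this step, whose barrier is 21.6 kcal/mol in electronic energy and 28.7 kcal/mol in free energy. Two molecules become one unit at the saddle point, so free motion turns into vibration: the entropy term alone comes to +10.6 kcal/mol. The median of the corrections over 46 counted steps of this class is +7.6 kcal/mol; between +7.1 kcal/mol and +9.1 kcal/mol lie four of five; the step told here lies at the lower end of that range. The rule to carry over: electronic barrier plus 7.6 kcal/mol gives the barrier in free energy, within 1.5 kcal/mol for at least four in five counted steps. This step's own sum, 29.2 kcal/mol, misses the computed 28.7 kcal/mol by 0.5 kcal/mol: inside the margin. With the geometries unchanged, a better level, ωB97M-V/def2-TZVP, gives this step an electronic barrier of 33.4 kcal/mol.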